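`C/[CH:3]=[CH:1]/[CH:4]=[CH2:2].C[C:9]#[C:5]C#N>>C[C@@H:3]1[CH:1]=[CH:4][CH2:2][C:9](C)=[C:5]1C#N`

`CC(=O)O/[CH:3]=[CH:1]/[CH:4]=[CH2:2].C[C:9]#[C:5]C#N>>CC(=O)O[C@H:3]1[CH:1]=[CH:4][CH2:2][C:9](C)=[C:5]1C#N`

Each of the two reactions drawn here, read from left to right, is a Diels-Alder reaction with an alkyne as the dienophile.

Same in both: the alkyne partner and the four-carbon diene chain, which runs C3, C1, C4, C2. The alkyne carries a methyl group on C9 and a cyano group on C5, with C9-C5 drawn as the triple bond. In the diene, C1-C3 and C2-C4 are drawn double and C4-C1 single. Two bonds form in both reactions, C2-C9 and C3-C5, and nothing breaks as drawn. C1-C3 drops to a single bond, C2-C4 drops to a single bond, C4-C1 rises to a double bond, and C9-C5 goes from triple to double.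

The one change is the group on C3. The methyl member has a methyl group there. The acetoxy member has an acetoxy group there, attached to C3 through its single-bonded oxygen. Either way the group stands directly on an atom that gains a bond, C3-C5. The other diene end, C2, is a bare methylene.

Each product is a six-membered carbon ring with double bonds at C4-C1 and C9-C5. C3 is now a ring stereocentre between C1 and C5, still bearing the group, and C2 is the ring methylene.

Both kinds of energy rest on the geometries computed at B3LYP-D3(BJ)/def2-SVP, and the harmonic frequencies are computed there too; which barrier is the lower is said only for gaps over 1.0 kcal/mol; the two barriers have the same kind of zero: the separated molecules; the level and the medium stay the same throughout: B3LYP-D3(BJ)/def2-SVP, in the gas phase; a free energy here means 298.15 K and an ideal gas at 1 atm for every molecule; at the saddle point the two molecules move as one: of two molecules' translation and rotation only one molecule's is left, and the free energy counts that loss where the electronic energy does not.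

In electronic energy the barrier is 14.8 kcal/mol for the methyl member and 12.0 kcal/mol for the acetoxy member, a gap of 2.8 kcal/mol with the acetoxy member as the lower.

For the methyl member the barrier in free energy is 28.5 kcal/mol, for the acetoxy member it is 26.7 kcal/mol: the two lie 1.8 kcal/mol apart, and the acetoxy member has the lower barrier.

The change from electronic energy to free energy moves the methyl member's barrier by +13.7 kcal/mol and the acetoxy member's by +14.7 kcal/mol: the gap (the acetoxy member's barrier less the methyl member's) goes from -2.8 kcal/mol to -1.8 kcal/mol and so moves by 1.0 kcal/mol.

With 215 pairs of 239 reactions of this class counted, a single barrier moves by a median of 12.5 kcal/mol, the gap of a pair by a median of 0.4 kcal/mol, signs left aside; eight of ten gaps stay within 0.7 kcal/mol; where the gap is called in electronic energy, in 138 pairs, the order holds in free energy in 126, turns in none and is too close to call in 12; the class's count takes in this pair too.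

Should a further pair of this class come up, take the gap in electronic energy as the estimate of the gap in free energy, usually to within 0.7 kcal/mol; the barriers themselves move at least twice as far: 12.5 kcal/mol in the median against 0.4 kcal/mol; how true the harmonic treatment is lies outside these numbers.

Worked on this pair: a move of 1.0 kcal/mol, beyond the allowance of 0.7 kcal/mol; the order of the two holds, with the acetoxy member the lower in electronic energy as in free energy.

How often such an estimate holds was counted on some computed cases of the class; for further cases it may hold less often.

Outside that comparison, on the same geometries, the more reliable ωB97M-V/def2-TZVP gives electronic barriers of 22.1 kcal/mol for the methyl member and 19.0 kcal/mol for the acetoxy member.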